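`CO[B:2](OC)[CH2:4]/[CH:5]=[CH:9]\C.FC(F)[CH:7]=[O:3]`

I have to form C9-C7 and B2-O3 and break C4-B2 in `CO[B:2](OC)[CH2:4]/[CH:5]=[CH:9]\C.FC(F)[CH:7]=[O:3]>>CO[B:2](OC)[O:3][C@@H:7](C(F)F)[C@H:9](C)[CH:5]=[CH2:4]`. As drawn, from left to right, this step is an allylboration of an aldehyde.

I read the partners atom by atom. Boron B2 carries two methoxy groups and the methylene carbon C4. C4 is bonded to C5, and C5 is double-bonded to C9, which carries a methyl group. In the other partner, C7 is the aldehyde carbon: it is double-bonded to O3 and carries a difluoromethyl group and a hydrogen.

Now the product side. B2 carries the two methoxy groups and O3, and O3 is bonded to C7. C7 carries the difluoromethyl group and C9. C9 carries the methyl group and C5. C5 and C4 make the terminal alkene. The rest of the drawing follows from that. C5-C4 rises to a double bond. C9-C5 drops to a single bond. O3-C7 drops to a single bond.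

I count the reacting atoms: B2, O3, C7, C9, C5 and C4. At the transition state they form a ring of six atoms, and its shape is a boat.

I fix my terms now. Energies are given in electronic energy at B3LYP-D3(BJ)/def2-SVP in the gas phase, unless something else is named, and a barrier is counted from the complex of the two partners. And by bond order is meant the Wiberg bond order in the IAO basis, by charge the IAO charge.

I look at C9 and C7, then at B2 and O3, then at C4 and B2. 2% into the stretch of the path in which the bonds change, the electronic energy at B3LYP-D3(BJ)/def2-SVP in the gas phase stands at 4.0 kcal/mol above the complex of the two partners; C9-C7 is 2.83 Å long (bond order 0.05), B2-O3 is 2.26 Å long (0.13), C4-B2 is 1.61 Å long (0.91).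

Where does the transition state lie? The transition state lies at 45% of the stretch of the path in which the bonds change.

How high does it stand? The calculation gives a 9.3 kcal/mol barrier in electronic energy above the complex of the two partners at B3LYP-D3(BJ)/def2-SVP in the gas phase. Beside it stands a 12.3 kcal/mol barrier in electronic energy above the complex of the two partners at ωB97M-V/def2-TZVP//B3LYP-D3(BJ)/def2-SVP in the gas phase.

How far have the bonds come there? Judged by how far the bond changes have come, the transition state is early.

Which bond has come furthest at that saddle point? At the transition state, B2-O3 is further along than C9-C7. At the transition state, B2-O3 is further along than C4-B2.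

Do the bonds change together or one after the other? Along the path B2-O3 changes before C4-B2. I put a number on each of the three drawn bonds. B2-O3 reaches half of its change at 41% of the stretch of the path in which the bonds change; C9-C7 reaches half of its change at 61% of that stretch; C4-B2 reaches half of its change at 64% of that stretch. Along the path the bonds change in one stage.

Next I look at C4 and B2, and at C9 and C7. 75% into the stretch of the path in which the bonds change, the electronic energy at B3LYP-D3(BJ)/def2-SVP in the gas phase stands at 3.8 kcal/mol below the complex of the two partners; C9-C7 is 1.87 Å long (bond order 0.74), B2-O3 is 1.44 Å long (0.92), C4-B2 is 2.05 Å long (0.29). The point at 75% of that stretch is not the path's end: its energy stands 38.3 kcal/mol above the minimum at the product end of the path. For the whole step the calculation finds a -42.1 kcal/mol reaction energy in electronic energy between the minima at the two ends of the path at B3LYP-D3(BJ)/def2-SVP in the gas phase.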